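Reaction as drawn: `[CH:7]#[N+:3][S-:2].C[C:6](C)=[CH:8]c1ccc(Br)cc1>>C[C:6]1(C)[S:2][N:3]=[CH:7][C@H:8]1c1ccc(Br)cc1`. Start with the alkene. C6 carries two methyl groups and is double-bonded to C8. C8 carries one hydrogen and the para-bromophenyl ring. So the two alkene carbons are different ends: one with two methyl groups, the other with a hydrogen and an aryl group.

The other partner is a chain of three heavy atoms. C7 holds one hydrogen and is drawn triple-bonded to N3. N3 bears a formal plus charge and has no substituent of its own. S2 sits on N3 by a single bond and bears a formal minus charge. C7 and S2 are the two ends of this chain, with N3 in the middle.

Now the product. As drawn, it has a five-membered ring made of one sulfur, one nitrogen and three carbons. Walking round it: C6 to S2, S2 to N3, N3 to C7, C7 to C8, and C8 back to C6. So S2 ends up on the carbon with the two methyl groups, and C7 ends up on the carbon with the hydrogen and the aryl group. Two bonds form, C7-C8 and S2-C6. C7-N3 is triple on the left of the arrow and double on the right, and C8-C6 drops to a single bond. The formal charges on N3 and S2 are gone in the product as drawn.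

Nothing leaves: every atom of both partners is in the product, and the hydrogens on C7 and C8 stay where they are. The bromine takes no part in any bond change as drawn. In the product, C6 has four carbon or sulfur neighbours: its two methyl carbons, S2 and C8. C8 is drawn as a stereocentre, with a hydrogen, the aryl group, C6 and C7 around it.

How high is the barrier for closing this ring?

No structure was relaxed in a solvent: each number there rests on single points at the gas-phase geometries and is set against the gas phase; energies are electronic, at B3LYP-D3(BJ)/def2-SVP, the barrier counted from the complex of the two partners; 0.5 kcal/mol or less counts as about the same. The calculation finds a barrier of 13.1 kcal/mol in the gas phase for this step. Acetonitrile raises the barrier by 0.7 kcal/mol in the conductor-like model and raises it by 0.8 kcal/mol in SMD. Toluene raises the barrier by 0.4 kcal/mol in the conductor-like model and raises it by 0.6 kcal/mol in SMD: the first counts as about the same as in the gas phase. In the conductor-like model the barrier comes out about the same in acetonitrile and in toluene: 0.3 kcal/mol apart. Charges are IAO charges. The labelled atoms are S2, N3 and C7 of the three-atom chain and C6 and C8 of the alkene: C7-C8 and S2-C6 are the new bonds, C7-N3 is drawn triple on one side and double on the other, and C8-C6 drops to a single bond. The labelled atoms bear about as much charge, whatever its sign, at the transition state as at the reactant end of the path. In every 100 steps computed alike whose labelled atoms bear about as much charge, signs aside, at the transition state, acetonitrile in the conductor-like model lowers the barrier in 46, raises it in 18 and leaves it about the same in 36: this step belongs to the 18 with the higher barrier; in SMD acetonitrile raises this step's barrier.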